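The question: which bonds change in this step, how far has each come at the transition state, and how high is the barrier?

In `C[Si](C)(C)O[CH2:1][CH2:3][Se@@:4](C)=[O:9]`, C1 carries a trimethylsilyloxy group through its oxygen, bears H1 and is joined to C3. C3 is bonded to Se4, and Se4 carries a methyl group and the oxygen O9. The drawn products are `C[Se:4][OH:9]` and `C[Si](C)(C)O[CH:1]=[CH2:3]`. H1 has moved from C1 to O9. So H1-O9 forms, H1-C1 breaks and C3-Se4 breaks, and C1-C3 rises to a double bond while Se4-O9 drops to a single bond.

The step drawn here, read from left to right, is a selenoxide syn elimination.

For the discussion of the bonds, the bond orders are of Wiberg's kind, in the IAO basis and the charges are IAO charges, at B3LYP-D3(BJ)/def2-SVP.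

The forecaster reasoned that a weak C3-Se4 bond should ease the barrier. It thought that the silyloxy group on C1 should ease it further by conjugation into the forming double bond. Both C3-Se4 and H1-C1 were expected to be stretched at the transition state. The forecaster argued that stretching a bond to hydrogen should cost a larger fractional loss of bond order than stretching the heavy-atom bond by a similar amount. It concluded that H1-C1 would be further along than C3-Se4 at the transition state.

What do the optimised structures show for these bonds? The reactant end of the path has an H1-C1 distance of 1.10 Å at the reactant end of the path and a C3-Se4 distance of 2.00 Å. At the saddle point the calculation has lengths of 1.32 Å for H1-O9 and 1.30 Å for H1-C1 and 2.52 Å for C3-Se4 at the transition state. Concerning the carbon-hydrogen distance, the forecast of 1.35 Å for H1-C1 was 0.05 Å too long, which counts as a hit. The forecast of 2.35 Å for C3-Se4 was 0.17 Å too short.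

How far has each bond come in bond order? H1-O9 has covered 45% of the way to its product bond order. H1-C1 has covered 46% of the way to its product bond order. C3-Se4 has covered 48% of the way to its product bond order. The bond order of C3-Se4 at the transition state, 0.44, is smaller than that of H1-C1, 0.51. In the comparison of the two breaking bonds, the blind forecast that H1-C1 would be further along than C3-Se4 at the transition state does not hold: C3-Se4 and H1-C1 are about equally far along at the transition state. Between the two carbons the saddle point shows C1-C3 with a bond order of 1.32 at the transition state. The three forming and breaking bonds have made 46% of their change in bond order on average, and the transition state is central. Along the path the bonds change in one stage.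

What happens to the charges on selenium and its oxygen? The path opens with a charge of 1.09 e on Se4 at the reactant end of the path and a charge of -0.89 e on O9. The saddle point has a charge of 0.70 e on Se4 at the transition state and a charge of -0.72 e on O9.

How high is the saddle point? Energies are given in electronic energy with zero-point energy at ωB97M-V/def2-TZVP//B3LYP-D3(BJ)/def2-SVP in the gas phase, unless something else is named, and a barrier is counted from the minimum at the reactant end of the path. Keeping the structures of the saddle point and of the minima on both sides as B3LYP-D3(BJ)/def2-SVP gave them, the barrier in electronic energy with zero-point energy above the minimum at the reactant end of the path in the gas phase is 18.2 kcal/mol at B3LYP-D3(BJ)/def2-SVP, 19.5 kcal/mol at B3LYP/6-31G(d), 20.5 kcal/mol at B3LYP-D3(BJ)/def2-TZVP, 26.5 kcal/mol at M06-2X/def2-TZVP and 26.6 kcal/mol at ωB97M-V/def2-TZVP. For the height of the climb, the blind forecast of 22.0 kcal/mol for the barrier in electronic energy with zero-point energy above the minimum at the reactant end of the path at ωB97M-V/def2-TZVP//B3LYP-D3(BJ)/def2-SVP in the gas phase was 4.6 kcal/mol too low.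

Where does the step end? It closes with a reaction energy of -7.1 kcal/mol in electronic energy with zero-point energy between the minima at the two ends of the path at ωB97M-V/def2-TZVP//B3LYP-D3(BJ)/def2-SVP in the gas phase.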